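Study notes on `c1(n(ccc2c1[c:9]([Cl:5])cc(-c1cccnc1)c2)CCC)=O.c1n[n-:3]cc1>>c1c2c([c:9](-[n:3]3cccn3)cc1-c1cccnc1)c(=O)n(CCC)cc2.[Cl-:5]`.

On seeing the structures the forecaster thought that the lactam carbonyl could take up negative charge from the ring under attack. The drawing shows an attack by an anion on an aromatic carbon that carries a halogen.

In the substrate, Cl5 is bonded to C9, and C9 is bonded to the ring-fusion carbon that carries the carbonyl group. In the pyrazolide, N3 is a ring nitrogen, and the ring bears a formal negative charge. In the products, N3 is bonded to C9 and the chlorine is present as chloride. So C9-N3 forms and C9-Cl5 breaks.

The forecaster thought the pyridyl group would help only by induction. It judged the overall activation to be moderate. The forecaster reasoned that the pyrazolide should be much more basic than chloride in the gas phase, so the step should be clearly exothermic. That would favour a somewhat early transition state, but the nitrogen would have to come close to C9 all the same. The forecaster pictured C9-N3 drawn in close and C9-Cl5 clearly stretched at the saddle point.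

The forecaster reasoned that the barrier would include the loss of the attraction between the bound partners. It expected a further cost from disturbing the ring at C9. It assumed that free energy corrections would change the figure only slightly. The forecaster inferred one number for the barrier from these costs.

Now the calculation. Counting starts at the two partners' complex, with gas-phase free energy (low modes after Grimme, at 298 K and 1 atm). A neural network potential named OrbMol v2 supplied both energies and geometries.

The whole step carries a reaction energy of -36.9 kcal/mol, from start to end of the path, where the products stay together as one complex. The climb to the transition state comes to a 13.0 kcal/mol barrier. The blind guess of 20.0 kcal/mol for the barrier was 7.0 kcal/mol too high. A single conformer and arrangement of the partners was followed, and a lower one may exist.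

Next, the look of the saddle point. The charges and the Wiberg bond orders were computed with GFN2-xTB. The computed structure shows C9-N3 with a bond order of 0.39 at the transition state and C9-Cl5 with a bond order of 0.93. On the two partners, the pyrazolide has given up electron density at the transition state, and the substrate has taken up electron density at the saddle point.

Turning to the carbon-nitrogen bond, the computed lengths are C9-N3 at 1.41 Å at the path's product end and C9-N3 at 1.98 Å in the transition state. The forecast of 1.85 Å for C9-N3 turned out 0.13 Å too short.

For the carbon-chlorine bond, the structures give a C9-Cl5 length of 1.74 Å at the path's start and C9-Cl5 at 1.78 Å at the saddle point. The guess of 2.12 Å for C9-Cl5 lay 0.34 Å too long. The potential mimics ωB97M-V/def2-TZVPD. The energy of the saddle point was lowered by three tenths of a kcal/mol, a shift fitted to DFT on similar steps.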